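`N[c:5]1n[c:8](N)[nH:1][c:3]1N`

Four atoms carry the whole change: N1, C3, C5 and C8, and at the saddle point these reacting atoms form a ring of four. The starting material `Nc1nc(N)c(N)[nH]1` is a five-membered ring with three amino groups, one on each ring carbon. With labels it reads `N[c:5]1n[c:8](N)[nH:1][c:3]1N`. N1 is the ring nitrogen that bears a hydrogen, and it is bonded to both C3 and C8. C5 is joined to C3 directly and to C8 through the other ring nitrogen.

In the product `[H]/[N:1]=[C:3](\N)[C@:5]1(N)N=[C:8]1N` the bond N1-C8 breaks. The bond C8-C5 forms. C5, C8 and the unlabelled ring nitrogen then make a three-membered ring, and C5 becomes a carbon with four single bonds as drawn. N1 stays on C3 as an imine nitrogen that keeps its hydrogen, so C3 with its amino group now hangs outside the small ring as an amidine side arm on C5. The five-membered ring is gone.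

A chemist who reads a barrier for such a ring contraction in a paper reads it at some level of theory. How high is the climb here? What does the number do when the same structures are evaluated at another level? What does the dispersion term do to it?

To fix the terms of the energies: the level is B3LYP-D3(BJ)/def2-SVP in the gas phase and the energies are given in electronic energy, unless something else is named; a barrier is counted from the minimum at the reactant end of the path. All structures, the saddle point and the minima on both sides, were optimised there, and the other levels are single points on them.

The shifts come before the barriers. On the dispersion term, at B3LYP-D3(BJ)/def2-SVP, in electronic energy, the D3(BJ) dispersion term moves the barrier, counted from the minimum at the reactant end of the path, by 0.3 kcal/mol, which counts as about the same. For the other level, in electronic energy in the gas phase, the change from B3LYP-D3(BJ)/def2-SVP to ωB97M-V/def2-TZVP//B3LYP-D3(BJ)/def2-SVP raises the barrier, counted from the minimum at the reactant end of the path, by 1.7 kcal/mol.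

Now the barriers themselves: on the geometries optimised at B3LYP-D3(BJ)/def2-SVP, the saddle point's and those of the minima on both sides, the barrier in electronic energy above the minimum at the reactant end of the path in the gas phase comes to 76.6 kcal/mol at B3LYP-D3(BJ)/def2-SVP, 76.9 kcal/mol at B3LYP/def2-SVP and 78.4 kcal/mol at ωB97M-V/def2-TZVP.

That leaves the energy between the two ends of the path. At the geometry's own level the calculation finds a reaction energy in electronic energy between the minima at the two ends of the path at B3LYP-D3(BJ)/def2-SVP in the gas phase that comes to 37.9 kcal/mol. With the dispersion term left out it is a reaction energy in electronic energy between the minima at the two ends of the path at B3LYP/def2-SVP//B3LYP-D3(BJ)/def2-SVP in the gas phase that comes to 38.3 kcal/mol. The last level gives a reaction energy in electronic energy between the minima at the two ends of the path at ωB97M-V/def2-TZVP//B3LYP-D3(BJ)/def2-SVP in the gas phase that comes to 35.8 kcal/mol.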